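The forecaster could see the drawn structures, the bonds that change, the level and the medium. It could see no number from the calculation, neither a length nor an energy.

What do the structures show? The reaction as drawn is `C[CH:7]([NH2:6])[CH2:5]N/[C:1](N)=[N:2]\N>>[H]/[N:6]=[CH:7]\C.N[NH:2][C:1]1(N)N[CH2:5]1`. On the left stands a single molecule, `C[CH:7]([NH2:6])[CH2:5]N/[C:1](N)=[N:2]\N`. Its amine nitrogen N6 is bonded to C7, and C7 is joined to the methylene carbon C5. C5 is bonded to a nitrogen that also links to C1, and C1 bears an amino group and a double bond to N2, which carries a further amino group. On the right stand two molecules, `[H]/N=C\C` and `NNC1(N)CN1`.

Which bonds change? Two bonds break and two form. C7-C5 breaks and N6-H6 breaks, while C5-C1 forms and N2-H6 forms. C7-N6 rises to a double bond and C1-N2 drops to a single bond. The new bond between C5 and C1 closes a ring of three atoms through the nitrogen that links them. At the transition state, the reacting atoms C5, C1, N2, H6, N6 and C7 form a ring of six atoms.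

What should such a step look like? The forecaster reasoned that a saturated carbon-carbon bond would have to be cleaved with no good leaving group and no strong push. The forecaster judged the push from forming the imine to be weak. The forecaster argued that closing the three-membered ring would force C5 to approach C1 at a sharp angle. The forecaster thought that the hydrogen would also travel between the nitrogens in poor geometry. The forecaster judged that the products would not be strongly stabilized. The forecaster concluded that the transition state should be late. It should have C7-C5 largely broken and the hydrogen close to N2. The forecaster then guessed one figure for the barrier and one distance each for C7-C5 and N2-H6.

How far has C7-C5 stretched? The computed path opens with C7-C5 at 1.55 Å at the reactant end of the path and arrives at C7-C5 at 2.37 Å at the transition state. The forecast of 2.15 Å for C7-C5 was 0.22 Å too short.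

The travelling hydrogen is the next question. In the optimised structures the new bond appears with N2-H6 at 1.03 Å at the product end of the path and N2-H6 at 1.12 Å at the transition state. The forecast of 1.30 Å for N2-H6 was 0.18 Å too long.

The other two distances complete the geometry of the ring. For the bond that H6 leaves, the path holds N6-H6 at 1.02 Å at the reactant end of the path and N6-H6 at 1.55 Å at the transition state. The bond that closes the ring of three atoms appears with C5-C1 at 2.05 Å and C5-C1 at 1.48 Å at the product end of the path.

How far has each bond come? The charges are IAO charges and the bond orders are of Wiberg's kind, in the IAO basis, at B3LYP-D3(BJ)/def2-SVP. C7-C5 has made 62% of its change in bond order at the transition state, and N6-H6 has made 76% of its change in bond order. N2-H6 has made 75% of its change in bond order, and C5-C1 has made 28% of its change in bond order. The remaining two bonds of the ring stand at C7-N6 with a bond order of 1.55 and C1-N2 with a bond order of 1.28. The four forming and breaking bonds have made 60% of their change in bond order on average, with a synchronicity of 0.82 at the transition state. The blind forecast that the transition state would be late holds: this is a late transition state.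

Where does the ring-closing bond stand among the four? Along the path C5-C1 lags behind C7-C5, and along the path C5-C1 lags behind N6-H6. Along the path N6-H6 and N2-H6 change together. The path runs in one stage.

What happens to the charges on the atoms that change partners? For the methylene carbon, the calculation has C5 with a charge of -0.15 e at the reactant end of the path and C5 with a charge of -0.38 e at the transition state. The nitrogen that receives the hydrogen appears with N2 with a charge of -0.38 e at the reactant end of the path and N2 with a charge of -0.27 e at the transition state. The travelling atom itself has H6 with a charge of 0.24 e at the reactant end of the path and H6 with a charge of 0.24 e at the transition state.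

What does all this cost? The level is ωB97M-V/def2-TZVP//B3LYP-D3(BJ)/def2-SVP in the gas phase and the energies are given in electronic energy, unless something else is named; a barrier is counted from the minimum at the reactant end of the path. The step comes with a reaction energy of 41.8 kcal/mol in electronic energy between the minima at the two ends of the path at ωB97M-V/def2-TZVP//B3LYP-D3(BJ)/def2-SVP in the gas phase. Crossing it takes an 85.3 kcal/mol barrier in electronic energy above the minimum at the reactant end of the path at ωB97M-V/def2-TZVP//B3LYP-D3(BJ)/def2-SVP in the gas phase. The blind forecast of 65.0 kcal/mol for the barrier in electronic energy above the minimum at the reactant end of the path at ωB97M-V/def2-TZVP//B3LYP-D3(BJ)/def2-SVP in the gas phase was 20.3 kcal/mol too low.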